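`c1cc(-c2ccoc2)[n:2][c:6]([N:4]=[N+:8]=[N-:9])c1>>c1cc(-c2ccoc2)[n:2]2[n:9][n:8][n:4][c:6]2c1`

`c1cncc(-c2ccc[c:6]([N:4]=[N+:8]=[N-:9])[n:2]2)c1>>c1cncc(-c2ccc[c:6]3[n:4][n:8][n:9][n:2]23)c1`

Each of the two reactions drawn here, read from left to right, is an azide-tetrazole ring closure.

Both the 3-furyl member and the 3-pyridyl member carry the same reacting unit: a pyridine ring with N2 as its ring nitrogen and, on the neighbouring ring carbon C6, an azide group. Within that azide group, N4 is the nitrogen bonded to C6, N8 is the central nitrogen and N9 is the terminal one. In both reactions the new bond is N2-N9, which joins the ring nitrogen to the terminal nitrogen of the azide. This is the one bond drawn as forming, and the drawing shows no bond breaking. In the same step, C6-N4 gains double-bond character, and the azide's N4-N8 and N8-N9 double bonds become aromatic ring bonds.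

The one group that is changed is the ring substituent on the pyridine. In the 3-furyl member it is a five-membered ring containing one oxygen atom, and in the 3-pyridyl member it is a six-membered ring containing one nitrogen atom. In each member this group stands on the unlabelled ring carbon bonded to N2, the neighbour of N2 on the side away from C6. It is therefore attached next to an atom that gains a bond, and none of its own atoms belongs to a bond drawn as changing.

Each product holds a new five-membered ring of four nitrogen atoms and one carbon atom, fused to the original six-membered ring through a shared carbon-nitrogen bond. The changed group stands on that six-membered ring in the product as well.

One set of geometries, from the gas phase, serves both media; the zero of both barriers is the reactant at its lowest located minimum; all barriers here are electronic energies from one level, B3LYP-D3(BJ)/def2-SVP; no lower barrier is named where the two lie within 1.0 kcal/mol.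

In the gas phase, the 3-furyl member has a barrier of 19.6 kcal/mol and the 3-pyridyl member one of 20.8 kcal/mol: the 3-furyl member has the lower one, by 1.2 kcal/mol.

The barriers in a conductor-like polarizable continuum model of acetonitrile are 18.7 kcal/mol for the 3-furyl member and 19.6 kcal/mol for the 3-pyridyl member: 0.9 kcal/mol apart, and so too close to call.

Between the gas phase and the conductor-like model of acetonitrile the two barriers move by -0.9 kcal/mol (the 3-furyl member) and -1.2 kcal/mol (the 3-pyridyl member); the 3-pyridyl member's barrier less the 3-furyl member's makes a gap of +1.2 kcal/mol before the change and of +0.9 kcal/mol after, a move of 0.3 kcal/mol.

Taking the counted pairs of the class together, 424 pairs of 368 reactions, by size, the median move is 1.0 kcal/mol for a barrier and 0.3 kcal/mol for a gap, and eight gaps of ten move by 0.5 kcal/mol or less; counted over the 82 pairs whose gap is called in the gas phase: the same order in the conductor-like model of acetonitrile in 59, the other order in none, too close to call in 23; the count holds this pair too.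

If a further pair of this class is in question, the gap in the conductor-like model of acetonitrile is estimated as the gap in the gas phase, plus or minus 0.5 kcal/mol in eight cases of ten; a barrier by itself moves by 1.0 kcal/mol in the median, at least twice as far as a gap (0.3 kcal/mol); how true the continuum model is lies outside these numbers.

This pair's gap moves by 0.3 kcal/mol, within the 0.5 kcal/mol that eight of ten keep; the 3-furyl member has the lower barrier in the gas phase; in the conductor-like model of acetonitrile the two are too close to call.

How often such an estimate holds was counted on some computed cases of the class; for further cases it may hold less often.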